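`C/[CH:5]=[CH:2]/[CH:3]=[CH2:7].O=C/[CH:4]=[CH:9]/Cl>>C[C@H:5]1[CH:2]=[CH:3][CH2:7][C@@H:4](C=O)[C@@H:9]1Cl`

`CC(=O)O/[CH:5]=[CH:2]/[CH:3]=[CH2:7].O=C/[CH:4]=[CH:9]/Cl>>CC(=O)O[C@H:5]1[CH:2]=[CH:3][CH2:7][C@@H:4](C=O)[C@@H:9]1Cl`

The pair shown is made of two reactions of a single class: from left to right as drawn, a Diels-Alder reaction each time.

Both the methyl member and the acetoxy member have the same partner on the left-hand side: a carbon chain with a C4-C9 double bond, a formyl group on C4 and a chlorine atom on C9. Beside it, each member has an open chain of four carbons, C5, C2, C3 and C7, with double bonds at C5-C2 and C3-C7 and a methylene end at C7. The right-hand side of each member is one molecule, built on a six-membered carbon ring of C5, C2, C3, C7, C4 and C9. Two bonds of that ring have no counterpart on the left: C7-C4 and C5-C9. The double bonds at C4-C9, C5-C2 and C7-C3 are gone, each dropping to a single bond, while C3-C2 rises to a double bond. The one group that is changed stands on C5: a methyl group in the methyl member, and an acetoxy group, attached through its single-bonded oxygen, in the acetoxy member. On each side it sits directly on an atom whose bonds change: on the left at the end of the four-carbon chain, on the right on the ring atom that carries the new bond to C9.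

Neither the kind of energy nor the medium changes: each number is an electronic reaction energy in the gas phase; one definition serves both members: right-hand side less left-hand side, taken between the separate, relaxed molecules of the two sides; lower means further towards the negative; at 1.0 kcal/mol or less apart, two reaction energies are too close to call; at neither level is a structure relaxed again: reactants and products stand as optimised at B3LYP-D3(BJ)/def2-SVP.

At M06-2X/def2-TZVP the reaction energy of the methyl member is -42.9 kcal/mol and that of the acetoxy member -42.9 kcal/mol: to the tenth the two values agree, too close to call.

At ωB97M-V/def2-TZVP, -45.1 kcal/mol is computed as the reaction energy of the methyl member, -46.2 kcal/mol as that of the acetoxy member; the difference comes to 1.1 kcal/mol, and the lower value belongs to the acetoxy member.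

The difference, the acetoxy member's reaction energy less the methyl member's, is itself a reaction energy: that of a formal exchange, the acetoxy member's reaction run forwards and the methyl member's run backwards.

Between M06-2X/def2-TZVP and ωB97M-V/def2-TZVP the shifts in reaction energy are -2.2 kcal/mol for the methyl member, -3.3 kcal/mol for the acetoxy member; the difference was 0.0 kcal/mol and becomes -1.1 kcal/mol: a change of 1.1 kcal/mol.

Within the class (3,579 counted pairs from 3,823 reactions), this change of level shifts a reaction energy by 2.6 kcal/mol and the difference within a pair by 0.2 kcal/mol, median sizes; in eight pairs out of ten the difference changes by at most 0.4 kcal/mol; a lower member can be named at M06-2X/def2-TZVP in 2,149 pairs: at ωB97M-V/def2-TZVP the same member is lower in 2,058, the other in none, and the call is too close in 91; this pair was itself counted.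

For one more pair from the class, estimate the difference at ωB97M-V/def2-TZVP by the one at M06-2X/def2-TZVP; eight times out of ten the two lie within 0.4 kcal/mol; the ranking is kept in 2,058 of 2,149 ranked pairs; the 0.2 kcal/mol of a difference compares with 2.6 kcal/mol for a reaction energy on its own: at least double; the accuracy of either level is not what these counts test.

For this pair the rule is off by 1.1 kcal/mol, a miss outside the 0.4 kcal/mol that covers eight pairs in ten; no ranking can be given at M06-2X/def2-TZVP; at ωB97M-V/def2-TZVP the acetoxy member is the lower.

How often such an estimate holds was counted on some computed cases of the class; for further cases it may hold less often.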